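`C/[CH:8]=[N+:4](/C)[O-:7].FC[C:3]#[CH:6]>>C[C@@H:8]1[N:4](C)[O:7][C:3](CF)=[CH:6]1`

`C/[CH:8]=[N+:4](/C)[O-:7].CCOC[C:3]#[CH:6]>>CCOC[C:3]1=[CH:6][C@@H:8](C)[N:4](C)[O:7]1`

One class holds both reactions shown: taken from left to right as drawn, either one is a 1,3-dipolar cycloaddition of a nitrone to an alkyne.

What stays the same in both reactions is the nitrone on the left-hand side, together with the atoms whose bonds change: C8, N4 and O7 of the nitrone, C3 and C6 of the alkyne. In the nitrone, C8 carries a double bond to N4, N4 a formal positive charge and O7 a formal negative charge. In the alkyne, a triple bond joins C3 to C6, and C6 is the terminal carbon with its hydrogen. The right-hand side of each reaction is one neutral molecule with a ring of five atoms, running C8, N4, O7, C3, C6. That ring holds two bonds absent on the left: C8-C6 forms between the nitrone carbon and the alkyne terminus, and O7-C3 forms between the nitrone oxygen and the inner alkyne carbon. C8-N4 drops to a single bond, C6-C3 stands as a double bond in the ring, and the two formal charges are gone. The one changed group is the substituent on the methylene carbon attached to C3: a fluorine atom in the fluoro member, an ethoxy group in the ethoxy member. On both sides it sits further off, with that methylene carbon between it and C3.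

The structures of reactants and products were optimised once, in the gas phase, and both media use them; two reaction energies within 1.0 kcal/mol of each other are too close to call; otherwise the more negative one is named as the lower; for both members the reaction energy is taken between the separate, relaxed molecules of the two sides, right-hand side less left-hand side; what is compared throughout is the electronic reaction energy at B3LYP-D3(BJ)/def2-SVP. In the gas phase the fluoro member shows a reaction energy of -50.8 kcal/mol, the ethoxy member one of -49.5 kcal/mol, so that the fluoro member lies 1.3 kcal/mol lower. The reaction energies in a conductor-like polarizable continuum model of acetonitrile are -44.7 kcal/mol (the fluoro member) and -43.9 kcal/mol (the ethoxy member): too close to call, the difference being 0.8 kcal/mol. On paper, the ethoxy member's reaction forwards and the fluoro member's backwards add up to an exchange, whose energy is the ethoxy member's reaction energy less the fluoro member's. Putting the conductor-like model of acetonitrile in place of the gas phase shifts the fluoro member's reaction energy by +6.1 kcal/mol and the ethoxy member's by +5.6 kcal/mol: the difference goes from +1.3 kcal/mol to +0.8 kcal/mol, a change of 0.5 kcal/mol. For 301 pairs from 307 reactions of the class, a pair's difference changes by a median of 0.4 kcal/mol, against 5.4 kcal/mol for a reaction energy alone, both as sizes; in eight pairs out of ten the change is 1.0 kcal/mol or less; a lower member can be named in the gas phase in 193 pairs: in the conductor-like model of acetonitrile the same member is lower in 174, the other in none, and the call is too close in 19; that count includes this pair. On a further pair from this class, carry the difference in the gas phase over unchanged; eight times out of ten the difference in the conductor-like model of acetonitrile lies within 1.0 kcal/mol of that; the ranking is kept in 174 of 193 ranked pairs; for a single reaction energy the median shift is 5.4 kcal/mol, two times the difference's 0.4 kcal/mol or more; the accuracy of the continuum model is not what these counts test. Carried over unchanged, this pair's difference would be off by 0.5 kcal/mol, within the 1.0 kcal/mol allowed; and a ranking is possible in the gas phase (the fluoro member lower) but not in the conductor-like model of acetonitrile.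

How often such an estimate holds was counted on some computed cases of the class; for further cases it may hold less often.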